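A: Start with the reactant, `COc1ccccc1[C:4]1=[CH:9][C@@H:2](C)[C:1](=[O:8])[CH2:5]1`, a ketone in a five-membered ring. C1 is the carbonyl carbon, bonded to O8. On one side of it sits C2, which carries a methyl group and one hydrogen. On the other side sits C5, a ring methylene. C5 is bonded to C4, which carries the ortho-methoxyphenyl group and is double-bonded to C9. C9 bears one hydrogen and is bonded to C2.

B: Which bonds have to change?

A: C2-C1 breaks and C5-C1 breaks, and C1 leaves with O8 as carbon monoxide. C2-C9 rises to a double bond, C4-C5 rises to a double bond, C1-O8 rises to a triple bond, and C9-C4 drops to a single bond. What remains is a diene that keeps the methyl group on one end and has a methylene at the other.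

B: Then where is the fork?

A: Both paths change that one set of bonds; what differs is the name. The Z-alkene path is `COc1ccccc1[C:4]1=[CH:9][C@@H:2](C)[C:1](=[O:8])[CH2:5]1>>COc1ccccc1[C:4](/[CH:9]=[CH:2]\C)=[CH2:5].[C-:1]#[O+:8]`. The E-alkene path is `COc1ccccc1[C:4]1=[CH:9][C@H:2](C)[C:1](=[O:8])[CH2:5]1>>COc1ccccc1[C:4](/[CH:9]=[CH:2]/C)=[CH2:5].[C-:1]#[O+:8]`, and it starts from `COc1ccccc1[C:4]1=[CH:9][C@H:2](C)[C:1](=[O:8])[CH2:5]1`. The two reactants differ only in the hand at C2: they are mirror images, and either enantiomer can take either path. The letters Z and E refer to the C2-C9 double bond of the diene.

B: What would a forecaster say who saw only these structures?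

A: The forecaster reasoned that the whole difference would come from the direction in which the methyl group on C2 turns as the ring opens. On the E-alkene path the methyl would meet only the hydrogen on C9. On the Z-alkene path it would have to pass close to the groups on C4 and the forming methylene at C5. The forecaster expected that the E-alkene path would have the lower barrier. The forecaster judged that the gap would be roughly the cis-trans penalty of a methyl on a diene end, slightly enlarged by the aryl group. The level is ωB97M-V/def2-TZVP//B3LYP-D3(BJ)/def2-SVP in the gas phase and the energies are given in electronic energy, unless something else is named; a barrier is counted from the reactant at its lowest located minimum. On the order of the two barriers, the blind forecast that the E-alkene path would have the lower barrier holds: the barrier in electronic energy above the reactant at its lowest located minimum at ωB97M-V/def2-TZVP//B3LYP-D3(BJ)/def2-SVP in the gas phase on the Z-alkene path, 61.2 kcal/mol, is higher than that on the E-alkene path, 55.8 kcal/mol. The blind forecast of 2.5 kcal/mol for the gap by which the E-alkene path would lie below the other, both barriers taken in electronic energy above the reactant at its lowest located minimum at ωB97M-V/def2-TZVP//B3LYP-D3(BJ)/def2-SVP in the gas phase, came out 2.9 kcal/mol too small.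

B: How do the two paths stand side by side?

A: The E-alkene path is favoured over the Z-alkene path, of the paths computed, and the barrier in electronic energy above the reactant at its lowest located minimum at ωB97M-V/def2-TZVP//B3LYP-D3(BJ)/def2-SVP in the gas phase of the Z-alkene path lies 5.4 kcal/mol above that of the E-alkene path.

B: Now the transition states. How far has each path come?

A: Charges are IAO charges and bond orders are Wiberg bond orders in the IAO basis, at B3LYP-D3(BJ)/def2-SVP. In the calculation, the transition state is central in both paths. C5-C1 at the E-alkene transition state, 1.99 Å, is shorter than C2-C1, 2.23 Å.

B: And the Z-alkene structure?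

A: C2-C1 at the Z-alkene transition state, 2.12 Å, and C5-C1, 2.14 Å, are about the same, and C5-C1 and C2-C1 are about equally far along at the Z-alkene transition state.

B: Take each breaking bond across the two structures.

A: C2-C1 at the E-alkene transition state, 2.23 Å, is longer than that bond at the Z-alkene transition state, 2.12 Å. C5-C1 at the E-alkene transition state, 1.99 Å, is shorter than that bond at the Z-alkene transition state, 2.14 Å.

B: What about the charges on the three carbons involved?

A: The two paths are about the same in the charge on C2, the charge on C5 and the charge on C1, all at the transition state.

B: And the two sides of the reaction, once carbon monoxide has left?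

A: The reaction energy in electronic energy between the separate, relaxed molecules of the two sides at ωB97M-V/def2-TZVP//B3LYP-D3(BJ)/def2-SVP in the gas phase on the E-alkene path, 24.8 kcal/mol, is lower than that on the Z-alkene path, 27.4 kcal/mol.

B: What do the barriers look like at the level used for the geometries?

A: The barrier in electronic energy above the reactant at its lowest located minimum at B3LYP-D3(BJ)/def2-SVP in the gas phase on the E-alkene path, 54.1 kcal/mol, is lower than that on the Z-alkene path, 59.3 kcal/mol.

B: Does the barrier go along with the C5-C1 distance at the transition state?

A: In this pair the lower barrier in electronic energy above the reactant at its lowest located minimum at ωB97M-V/def2-TZVP//B3LYP-D3(BJ)/def2-SVP in the gas phase goes with the shorter C5-C1 distance at the transition state.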